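What has to happen in `CS[C:8](=[S:1])[O:7][c:3]1ccc(-c2cccc(C#N)c2)cc1>>CS[C:8]([S:1][c:3]1ccc(-c2cccc(C#N)c2)cc1)=[O:7]`, and how high is its barrier?

Start with the bonds that have to be made and broken: C3-S1 forms and C3-O7 breaks. As drawn, from left to right, this step is a 1,3 shift of an aryl group from oxygen to sulfur in O-aryl thiono compounds.

Now look at the reactant, one reacting atom at a time. C8 has three neighbours: S1 through a double bond, O7 through a single bond, and the sulfur of a methylthio group through a single bond. S1 has C8 as its one neighbour, and it is the terminal atom of the thiocarbonyl group. O7 has two neighbours, C8 and C3, and it links that carbon to the aromatic part of the molecule. C3 is a carbon of a benzene ring; it bears no hydrogen, and its other two neighbours are ring carbons. Para to C3, that ring carries a second benzene ring through a single bond between ring carbons, and the second ring bears a cyano group meta to this link. The molecule is neutral and no atom carries a formal charge as drawn.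

In the product, C3-S1 is the new bond, and S1 now bears both C3 and C8. C8-S1 drops to a single bond and O7-C8 rises to a double bond. O7 is now a terminal carbonyl oxygen with C8 as its one neighbour, and C8 bears that oxygen and two sulfur atoms.

The two barriers told here count from the reactant at its lowest located minimum; in this class one molecule passes through the saddle point; all at B3LYP-D3(BJ)/def2-SVP, geometries and harmonic frequencies too, as an ideal gas at 298.15 K and 1 atm.

The Gibbs free energy of activation is the electronic barrier plus the changes in zero-point energy and thermal enthalpy, plus the entropy term, which is minus the temperature times the change in entropy.

This step's barrier: 39.6 kcal/mol in electronic energy, 39.4 kcal/mol in free energy; the correction is -0.2 kcal/mol.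

Over 253 counted steps of the class: a median correction of -1.1 kcal/mol, -1.8 kcal/mol to -0.4 kcal/mol for four in five; this step's correction lies over that range.

Take 1.1 kcal/mol off a further step's electronic barrier to estimate its barrier in free energy; of the class's counted steps at least four in five lay within the margin, 0.7 kcal/mol.

For this step the median correction gives 38.5 kcal/mol, the computed barrier 39.4 kcal/mol: a gap of 0.9 kcal/mol, outside the margin.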